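`[CH:6]#[N+:7][O-:5].C[C:9]1=[CH:8]CCCC1=O>>C[C@@:9]12C(=O)CCC[C@@H:8]1[CH:6]=[N:7][O:5]2`

`[CH:6]#[N+:7][O-:5].COC(=O)[C:9]1=[CH:8]CCCC1=O>>COC(=O)[C@@:9]12C(=O)CCC[C@@H:8]1[CH:6]=[N:7][O:5]2`

Read from left to right, both reactions drawn here are of one class: each is a 1,3-dipolar cycloaddition of a nitrile oxide to an alkene.

The single change between the two structures stands on C9: the methyl member carries a methyl group there, the methoxycarbonyl member a methoxycarbonyl group, an ester joined to C9 through its carbonyl carbon. All else is common to both. The nitrile oxide is the parent one: C6 bears one hydrogen and a triple bond to N7, N7 carries a positive formal charge, and O5, bonded to N7, carries a negative one. Its partner is a cyclohexenone, a six-membered carbon ring holding a ketone. The C8-C9 double bond stands in this ring, with C9 bonded to the ketone carbon, C8 bearing one hydrogen, and three methylene groups linking C8 to the ketone carbon. Two bonds form, C6-C8 and O5-C9, and no bond is drawn as breaking. C6-N7 drops to a double bond and C8-C9 drops to a single bond. The changed group sits on an atom that gains a bond: C9, the alkene carbon that takes up O5. Each product is a fused bicycle, in which a five-membered dihydroisoxazole ring of O5, N7, C6, C8 and C9 shares the C8-C9 bond with the six-membered ketone ring.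

Both kinds of energy are computed on one set of geometries, optimised at B3LYP-D3(BJ)/def2-SVP, with the harmonic frequencies from there; all barriers here come from one level, B3LYP-D3(BJ)/def2-SVP, in the gas phase; the two barriers have the same kind of zero: the separated molecules; a gap is called only where it is larger than 1.0 kcal/mol; a free energy here means 298.15 K and an ideal gas at 1 atm for every molecule; at the saddle point the two molecules move as one: of two molecules' translation and rotation only one molecule's is left, and the free energy counts that loss where the electronic energy does not. In electronic energy one finds a barrier of 9.1 kcal/mol for the methyl member and of 7.7 kcal/mol for the methoxycarbonyl member; between the two lies a gap of 1.4 kcal/mol, the methoxycarbonyl member being the lower. In free energy, the methyl member has a barrier of 21.4 kcal/mol and the methoxycarbonyl member one of 20.3 kcal/mol; between the two lies a gap of 1.1 kcal/mol, the methoxycarbonyl member being the lower. Between electronic energy and free energy the two barriers move by +12.3 kcal/mol (the methyl member) and +12.6 kcal/mol (the methoxycarbonyl member); the gap, the methoxycarbonyl member's barrier less the methyl member's, goes from -1.4 kcal/mol to -1.1 kcal/mol: a move of 0.3 kcal/mol. Among 781 counted pairs that 884 reactions of the class form, a single barrier moves by a median of 13.0 kcal/mol, the gap of a pair by a median of 0.4 kcal/mol, signs left aside; eight of ten gaps stay within 0.8 kcal/mol; 445 of the pairs have a gap that is called in electronic energy: in free energy the order is kept in 367 of these, turned round in none and too close to call in 78; the count takes in this pair too. Turning to a further pair of the class, the gap in free energy is usually found within 0.8 kcal/mol of the gap in electronic energy; against a gap's 0.4 kcal/mol, a barrier's own median move is 13.0 kcal/mol: twice as much or more; how true the harmonic treatment is lies outside these numbers. The gap of this pair moves by 0.3 kcal/mol, which lies within the 0.8 kcal/mol that covers eight cases of ten; the methoxycarbonyl member has the lower barrier in electronic energy and in free energy alike: the order holds.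

How often such an estimate holds was counted on some computed cases of the class; for further cases it may hold less often.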